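`C[C:3]1=[CH:9]C[CH:7]=[CH:2]1.N#C/[CH:6]=[CH:5]\C#N`

Reading the groups off the drawing, a methyl group sits on C3, right beside the reacting carbon C9, and a cyano group sits on each of the reacting carbons C5 and C6: `C[C:3]1=[CH:9]C[CH:7]=[CH:2]1.N#C/[CH:6]=[CH:5]\C#N>>C[C:3]1=[CH:2][C@H:7]2C[C@@H:9]1[C@H:6](C#N)[C@@H:5]2C#N`.

The step drawn here, read from left to right, is a Diels-Alder reaction.

The left-hand molecule is a cyclopentadiene ring carrying that methyl group. Its double bonds are C9-C3 and C2-C7, and the methylene carbon of the ring links the diene ends C9 and C7. C7 carries one hydrogen and no other group, and so does C9. The partner is an alkene, C6-C5, with its two cyano groups drawn cis. Two bonds form, C9-C6 and C7-C5. C9-C3 drops to a single bond, C2-C7 drops to a single bond, and C6-C5 drops to a single bond, while C3-C2 rises to a double bond. At the saddle point the reacting atoms form a ring of six atoms, and the shape is exo, with the cyano group as reference. The product is a bridged bicycle: C9 and C7 are its bridgeheads, tied across by the methylene carbon, and C6 and C5 now form the new two-carbon bridge between them.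

In this class two molecules meet at the saddle point; level, geometries and harmonic frequencies: B3LYP-D3(BJ)/def2-SVP, gas phase; both barriers count from the separated molecules. The energy that vibrations keep at absolute zero, the zero-point energy, differs between starting point and saddle point: that difference is added to the electronic barrier. The electronic barrier of this step, 5.3 kcal/mol, becomes 7.1 kcal/mol with zero-point energy: the correction amounts to +1.8 kcal/mol. 3,922 steps counted for the class: a median correction of +1.7 kcal/mol, four in five between +1.3 kcal/mol and +2.1 kcal/mol; this step's correction lies inside that range. With 1.7 kcal/mol added, the electronic barrier met the barrier with zero-point energy within 0.4 kcal/mol in at least four of five counted steps; the same serves for a further step of the class. Tried on this step: 5.3 kcal/mol and 1.7 kcal/mol add up to 7.0 kcal/mol; the calculation gives 7.1 kcal/mol: 0.1 kcal/mol off, inside the margin.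

How often such an estimate holds was counted on some computed cases of the class; for further cases it may hold less often.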